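Question: for the step `C/[C:7](O)=[C:4](\C)[C:3](=[O:8])[NH2:2]>>C[C@:7](O)([C:4](C)=[C:3]=[O:8])[NH2:2]`, how high is the barrier, how long are the two changing bonds to nitrogen at the saddle point, and where on the path does that saddle point lie?

The forecaster thought at once of a migration of the amino nitrogen along a chain of three carbons. The drawn structures show what has to happen. In the reactant `C/[C:7](O)=[C:4](\C)[C:3]([NH2:2])=[O:8]` the nitrogen N2 is bonded to the carbonyl carbon C3, which is joined through C4 to the carbon C7 that bears the hydroxyl group and a methyl group. In the product `C[C:4](=[C:3]=[O:8])[C@@:7](C)([NH2:2])O` the nitrogen stands on C7. C7-N2 forms and C3-N2 breaks. C7-C4 drops to a single bond and C3-C4 rises to a double bond. The reacting atoms N2, C3, C4 and C7 close a ring of four atoms at the transition state.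

The forecaster reasoned that the product would be a much less stable arrangement than the conjugated starting material. It reasoned that a shift of this kind through a ring of four should have poor orbital overlap, and that the lone pair on nitrogen would give only some relief. The barrier was therefore expected to be very high. The forecaster argued that a transition state on the way to such a product should look like that product. It expected the breaking bond to be stretched well past a normal single bond, and it expected the forming bond to be only slightly longer than the breaking one. To the forecaster the nitrogen would sit roughly evenly between its two carbon partners.

Now the geometry. At the start of the path the calculation gives C3-N2 at 1.42 Å at the reactant end of the path. The saddle point it locates has a single imaginary frequency of 350i cm-1, and its two bonds to nitrogen stand at 2.09 Å for C7-N2 and 1.52 Å for C3-N2 at the transition state. When the new bond is complete, the calculation puts C7-N2 at 1.46 Å at the product end of the path.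

How far has each bond changed at the saddle point? On the terms used: by bond order is meant the Wiberg bond order in the IAO basis, by charge the IAO charge, at B3LYP-D3(BJ)/def2-SVP. The calculation gives a bond order of 0.37 for C7-N2 at the transition state and a bond order of 0.85 for C3-N2. In terms of progress, C7-N2 stands at 37% of its change in bond order, and C3-N2 stands at 20% of its change in bond order. As for the motion across the saddle point, of the stretching of the two forming and breaking bonds in the imaginary mode, C7-N2 makes up 96%. The carbon chain at the same point shows a bond order of 1.12 for C7-C4 at the transition state and a bond order of 1.34 for C3-C4. For the course of the whole step the calculation finds that along the path the bonds change in one stage.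

The question of height remains. On the convention: energies are given in electronic energy at ωB97M-V/def2-TZVP//B3LYP-D3(BJ)/def2-SVP in the gas phase, unless something else is named, and a barrier is counted from the minimum at the reactant end of the path. The calculation gives a 52.2 kcal/mol barrier in electronic energy above the minimum at the reactant end of the path at ωB97M-V/def2-TZVP//B3LYP-D3(BJ)/def2-SVP in the gas phase. Across the whole step it gives a reaction energy of 22.6 kcal/mol in electronic energy between the minima at the two ends of the path at ωB97M-V/def2-TZVP//B3LYP-D3(BJ)/def2-SVP in the gas phase.

The verdicts go guess by guess. On the height: the blind forecast of 48.0 kcal/mol for the barrier in electronic energy above the minimum at the reactant end of the path at ωB97M-V/def2-TZVP//B3LYP-D3(BJ)/def2-SVP in the gas phase came out 4.2 kcal/mol too low. On the forming bond: the blind forecast of 2.05 Å for C7-N2 at the transition state came out 0.04 Å too short, which counts as a hit. On the breaking bond: the forecast of 1.90 Å for C3-N2 came out 0.38 Å too long. On the place of the saddle point along the path: the blind forecast that the transition state would be late does not hold: this is an early transition state.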